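Which way round does this cyano diene add to the alkyne with the nitro and trifluoromethyl groups, and how high is the barrier each way?

Let us begin with the drawings. The diene is `N#C/[CH:5]=[CH:1]/[CH:8]=[CH2:2]`: the cyano group sits on C5, one end of the diene, and the other end, C2, is a bare methylene. The alkyne is `O=[N+]([O-])[C:7]#[C:3]C(F)(F)F`: the nitro group sits on C7 and the trifluoromethyl group on C3.

Each end of the diene must bond to one alkyne carbon, and there are two ways to pair them. The ortho path is `N#C/[CH:5]=[CH:1]/[CH:8]=[CH2:2].O=[N+]([O-])[C:7]#[C:3]C(F)(F)F>>N#C[C@@H:5]1[CH:1]=[CH:8][CH2:2][C:3](C(F)(F)F)=[C:7]1[N+](=O)[O-]`: C2-C3 and C5-C7 are the new bonds, and the cyano-bearing carbon ends up beside the nitro-bearing carbon. The meta path pairs the ends the other way: C2-C7 and C5-C3 are the new bonds, and it leads to `N#C[C@@H:5]1[CH:1]=[CH:8][CH2:2][C:7]([N+](=O)[O-])=[C:3]1C(F)(F)F`, with the cyano-bearing carbon beside the carbon that carries the trifluoromethyl group. In both products C8-C1 rises to a double bond, C2-C8 and C1-C5 drop to single bonds, and C3-C7 drops from a triple to a double bond. On both paths the reacting atoms form a ring of six atoms at the transition state.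

Which pairing would one pick from the structures alone? The forecaster reasoned that the alkyne would be the far poorer partner, and that the filled orbital of the diene would meet the empty orbital of the alkyne. It reasoned that the filled orbital would have its largest lobe on C2, away from the cyano group. It reasoned that the empty orbital would have its largest lobe on C3, away from the nitro group. The forecaster argued that the best match would join C2 to C3. The forecaster thought that the trifluoromethyl group on C3 would stand in the way of C5 on the meta path. The forecaster expected that the ortho path would have the lower barrier.

Unless something else is named, barriers are counted from the separated molecules and given in electronic energy, in the gas phase, at ωB97M-V/def2-TZVP//B3LYP-D3(BJ)/def2-SVP. The blind forecast that the ortho path would have the lower barrier does not hold: the barrier in electronic energy above the separated molecules at ωB97M-V/def2-TZVP//B3LYP-D3(BJ)/def2-SVP in the gas phase on the ortho path, 12.9 kcal/mol, and that on the meta path, 13.4 kcal/mol, are about the same.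

How do the two transition states look? In what comes now, by bond order is meant the Wiberg bond order in the IAO basis, by charge the IAO charge, at B3LYP-D3(BJ)/def2-SVP. Start with the distances of the two new bonds. On the ortho path, C2-C3 at the ortho transition state, 2.25 Å, is shorter than C5-C7, 2.52 Å. Over on the meta path, C5-C3 at the meta transition state, 2.53 Å, is longer than C2-C7, 2.23 Å. The transition state is early in both paths.

Now the charges. The alkyne carbons carry a charge of -0.08 e on C3 at the ortho transition state and a charge of 0.02 e on C7. Their partners on the other path carry a charge of -0.09 e on C3 at the meta transition state and a charge of 0.01 e on C7. On the diene ends, the two paths are about the same in the charge on C2 and the charge on C5, all at the transition state.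

How far apart do the barriers lie? Side by side, the barrier in electronic energy above the separated molecules at ωB97M-V/def2-TZVP//B3LYP-D3(BJ)/def2-SVP in the gas phase of the meta path and that of the ortho path lie 0.5 kcal/mol apart, which counts as about the same. The ortho path and the meta path lie too close to name a winner.

What about the products? For the whole step, the reaction energy in electronic energy between the separate, relaxed molecules of the two sides at ωB97M-V/def2-TZVP//B3LYP-D3(BJ)/def2-SVP in the gas phase on the ortho path, -77.4 kcal/mol, and that on the meta path, -77.6 kcal/mol, are about the same. There is a second pair of barriers: the barrier in electronic energy above the separated molecules at B3LYP-D3(BJ)/def2-SVP in the gas phase on the ortho path, 7.1 kcal/mol, and that on the meta path, 7.7 kcal/mol, are about the same.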